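`C[N:7]([CH2:2][CH:3]=[CH2:4])[C:8](c1ccccn1)=[CH2:9]>>C/[N:7]=[C:8](\c1ccccn1)[CH2:9][CH2:4][CH:3]=[CH2:2]`

`CCO[C:8]([N:7](C)[CH2:2][CH:3]=[CH2:4])=[CH2:9]>>CCO/[C:8](=[N:7]\C)[CH2:9][CH2:4][CH:3]=[CH2:2]`

Taken from left to right as drawn, the one reaction is a Claisen-type [3,3]-sigmatropic rearrangement of an allyl vinyl or allyl aryl ether, sulfide or amine and so is the other.

One group separates the two reactions: the 2-pyridyl member has a 2-pyridyl ring on C8 where the ethoxy member has an ethoxy group. On the left-hand side, each member is a tertiary enamine. N7 carries a methyl group, an allyl chain attached through C2 with its double bond between C3 and C4, and the vinyl carbon C8, which is doubly bonded to the methylene end C9. On the right-hand side, each member is an imine with a butenyl chain on C8, made up of C9, C4, C3 and C2 and ending in a terminal alkene. The right-hand side has a bond that the left-hand side lacks: C9-C4 is the new bond. N7-C2 is lost. C8-N7 rises to a double bond, and C2-C3 rises to a double bond. C9-C8 drops to a single bond, and C3-C4 drops to a single bond. On both sides the changed group stands directly on C8, an atom whose bonds change. In the ethoxy member its oxygen is the atom bonded to C8; in the 2-pyridyl member it is the ring carbon next to the ring nitrogen.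

The structures of reactants and products were optimised once, at B3LYP-D3(BJ)/def2-SVP, and both levels use them; one definition serves both members: right-hand side less left-hand side, taken between the reactant and the product, each at its lowest located minimum; neither the kind of energy nor the medium changes: each number is an electronic reaction energy in the gas phase; lower means more negative or less positive, and a lower member is named only where the two differ by more than 1.0 kcal/mol.

For the reaction energy at B3LYP-D3(BJ)/def2-SVP the calculation returns -5.2 kcal/mol for the 2-pyridyl member and -9.7 kcal/mol for the ethoxy member: a difference of 4.5 kcal/mol, and the ethoxy member lies lower.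

At ωB97M-V/def2-TZVP, -6.6 kcal/mol is computed as the reaction energy of the 2-pyridyl member, -11.4 kcal/mol as that of the ethoxy member; the ethoxy member's reaction energy is the lower of the two, by 4.8 kcal/mol.

The difference, the ethoxy member's reaction energy less the 2-pyridyl member's, is what a formal exchange would cost or give: the ethoxy member's reaction forwards together with the 2-pyridyl member's backwards.

The shifts from B3LYP-D3(BJ)/def2-SVP to ωB97M-V/def2-TZVP are -1.4 kcal/mol (the 2-pyridyl member) and -1.7 kcal/mol (the ethoxy member); with its sign, the difference is -4.5 kcal/mol before and -4.8 kcal/mol after the change, 0.3 kcal/mol apart.

In this class, where 1,459 pairs of 1,490 reactions are counted, the median shift of a reaction energy is 1.1 kcal/mol in size, the median change of a difference 0.7 kcal/mol; eight in ten differences change by 1.5 kcal/mol or less; for the 1,071 pairs that can be ranked at B3LYP-D3(BJ)/def2-SVP, the ranking at ωB97M-V/def2-TZVP is the same in 929, reversed in 1 and too close to call in 141; this pair is part of that count.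

If the pair is a new one of this class, the difference at ωB97M-V/def2-TZVP can be put equal to the one at B3LYP-D3(BJ)/def2-SVP, a rule that is off by 1.5 kcal/mol or less eight times out of ten; the lower member stays the lower in 929 of 1,071 pairs that can be ranked; single reaction energies are shifted more, but less than twice as much: 1.1 kcal/mol against 0.7 kcal/mol in the median; what is measured is the change of level, not the error of either level.

This pair's own difference changes by 0.3 kcal/mol between the two settings, within the rule's 1.5 kcal/mol; and the ethoxy member keeps the lower reaction energy from B3LYP-D3(BJ)/def2-SVP to ωB97M-V/def2-TZVP.

How often such an estimate holds was counted on some computed cases of the class; for further cases it may hold less often.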